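The question is which bonds change in the step `[H]/N=[CH:9]\[CH:6]=C.N[NH2:1]>>C=[CH2:6].[H]/N=[CH:9]\[NH:1]N`, and how its barrier stands among steps of the same kind. In `[H]/N=[CH:9]\[CH:6]=C`, C9 is the imine carbon: it bears one hydrogen and a double bond to a nitrogen with a hydrogen of its own, and a single bond joins it to C6. C6 is the inner carbon of a vinyl group, bearing one hydrogen and a double bond to a terminal methylene. In hydrazine, `N[NH2:1]`, N1 bears H1, a second hydrogen and the amino nitrogen. A carbon-hydrogen bond forms, a carbon-nitrogen bond forms, a carbon-carbon bond breaks and a hydrogen-nitrogen bond breaks: this pattern the step shares with the other members of its class, steps that start from two molecules, all from a public data set, all recomputed alike. The sorting looks at the changing bonds and at which of them share an atom, at nothing beyond in the molecules; the members hold up to 10 non-hydrogen atoms. C9-C6 breaks, parting the vinyl group from the imine carbon. N1-H1 breaks as well, and H1-C6 forms, carrying H1 from nitrogen to carbon. N1-C9 forms, putting the hydrazine nitrogen on the imine carbon. At the saddle point N1, H1, C6 and C9 make up a ring of four atoms. The products are ethene, `C=[CH2:6]`, whose C6 now bears two hydrogens, the former H1 among them, and `[H]/N=[CH:9]\[NH:1]N`, whose C9 now bears N1, and whose N1 now bears one hydrogen and the amino nitrogen. Counted from the separated molecules: electronic energies, gas phase, geometries from B3LYP-D3(BJ)/def2-SVP throughout. The barrier of this step: 68.2 kcal/mol at B3LYP-D3(BJ)/def2-SVP; 74.0 kcal/mol at ωB97M-V/def2-TZVP; the move, +5.8 kcal/mol. Among the 90 steps of its class computed alike the median move is +7.3 kcal/mol; between +3.6 kcal/mol and +8.7 kcal/mol lie eight of ten: this step lies inside that span. A next step of this class computed alike: its barrier at B3LYP-D3(BJ)/def2-SVP plus the class's median, give or take 3.7 kcal/mol, is what to expect at ωB97M-V/def2-TZVP: it held in eight of ten or more of these steps. Left as it stands, this step's 68.2 kcal/mol at B3LYP-D3(BJ)/def2-SVP lies 5.8 kcal/mol from its barrier at ωB97M-V/def2-TZVP; adding the median gives 75.5 kcal/mol and leaves 1.5 kcal/mol: within the allowance. The 90 steps counted include this step.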